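`C[NH:4]/[CH:3]=[C:1](/N)[C:5]#N`

The ring of atoms in which the bonds change has four members at the saddle point, N4, C3, C1 and C5, in this reaction: `C[NH:4]/[CH:3]=[C:1](/N)[C:5]#N>>C[NH:4][C:5]#N.N[C:1]#[CH:3]`. In this step a carbon-nitrogen bond forms, a carbon-carbon bond breaks, a carbon-nitrogen bond breaks and a carbon-carbon double bond becomes a triple bond; the steps of its class, steps that start from one molecule, taken from a public data set and computed anew, all share this pattern of bonds between the same elements. The class takes in which changing bonds share an atom and leaves out all else in a structure; in size the members go up to 10 non-hydrogen atoms.

The reactant is a single open-chain alkene with its double bond between C1 and C3. C3 carries one hydrogen and a methylamino group, attached through its nitrogen N4, which bears a methyl group and one hydrogen. C1 carries an amino group and a cyano group, attached through the cyano carbon C5. As drawn, N4 and the cyano group stand on the same side of the double bond, and the amino group stands across from N4.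

The cyano group parts from C1 and attaches to N4: C1-C5 breaks and N4-C5 forms. N4 parts from the alkene as N4-C3 breaks. C1-C3 rises to a triple bond. One molecule becomes two. In one product, N4 bears the methyl group, its hydrogen and the cyano group through the new bond to C5. The other product is an alkyne in which C1 bears the amino group and C3 its hydrogen.

The two barriers are taken from the minimum at the reactant end of the path; one level serves throughout, B3LYP-D3(BJ)/def2-SVP in the gas phase, for geometries and harmonic frequencies too; in this class one molecule passes through the saddle point. At absolute zero the vibrations still hold energy, the zero-point energy; its change up to the saddle point corrects the electronic barrier. A correction of -2.8 kcal/mol leads from this step's barrier of 87.0 kcal/mol in electronic energy to 84.2 kcal/mol with zero-point energy. 50 of this class's steps give a median correction of -2.8 kcal/mol; their middle four fifths span -3.8 kcal/mol to -2.2 kcal/mol; the step told here lies inside that range. A margin of 1.0 kcal/mol around the electronic barrier less 2.8 kcal/mol took in at least four in five of these steps: keep it for a further step. Here: 84.2 kcal/mol with the median correction, 84.2 kcal/mol by the calculation: 0.0 kcal/mol apart, inside the margin.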